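I take the drawing as it stands: `COc1ccc(/[CH:8]=[S+:6]/[O-:7])cc1.FC(F)(F)[C:2]#[CH:3]>>COc1ccc([C@H:8]2[S:6][O:7][CH:3]=[C:2]2C(F)(F)F)cc1`. The forecaster thought at once of C8 as the end of the sulfine that carries the electron density, probably mistakenly, since the more electron-rich end is normally the oxygen. The step drawn here, read from left to right, is a 1,3-dipolar cycloaddition of a sulfine (a thiocarbonyl oxide) to an alkyne. Partner A is `COc1ccc(/[CH:8]=[S+:6]/[O-:7])cc1`, which bears S6, O7 and C8, and partner B is `[CH:3]#[C:2]C(F)(F)F`, which bears C2 and C3.

I read the atoms off. C8 bears the para-methoxyphenyl ring and a double bond to S6. S6 bears O7, with a formal plus on sulfur and a formal minus on oxygen. C2 bears the trifluoromethyl group, and C3 is the terminal alkyne carbon. I mark what must change. Two bonds form, C8-C2 and O7-C3. C8-S6 drops to a single bond. C2-C3 drops to a double bond. The product ring holds five atoms: C8, S6, O7, C3 and C2.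

The forecaster reasoned that the para-methoxyphenyl group would push electron density through the ring into C8. It reasoned that the trifluoromethyl group would make the alkyne electron poor. The forecaster expected donation from C8 into the empty pi orbital of the alkyne. That orbital, it reasoned, should have a large coefficient at C2, and negative charge should be best stabilised there, but this probably mistakes the electrophilic carbon: the larger coefficient should lie at C3, and it is attack at C3 that leaves negative charge on C2. O7 was thought to be the less nucleophilic end, probably wrongly, since in a sulfine the oxygen is normally the more nucleophilic one. The forecaster concluded that C8-C2 should be the shorter forming bond at the saddle point, and that O7-C3 should be noticeably longer.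

For the barrier the forecaster weighed two things. A linear alkyne would have to bend as the ring closes. The match of donor and acceptor should ease the climb. From that it guessed one figure above the complex. The forecaster reasoned that the forming bonds would still be well stretched and the alkyne largely intact. It concluded that the saddle point would be central.

I turn to the calculation and commit to one item at a time. The saddle point has a single imaginary frequency of 406i cm-1. I measure the carbon end. The optimised structure has a C8-C2 distance of 2.37 Å at the transition state. The forecast of 2.20 Å for C8-C2 was 0.17 Å too short. Now the oxygen end. Here the structure shows an O7-C3 distance of 2.00 Å. The forecast of 2.40 Å for O7-C3 was 0.40 Å too long. For scale I go to the finished ring, which has a C8-C2 distance of 1.52 Å at the product end of the path and an O7-C3 distance of 1.34 Å.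

How far have these bonds come? I need a yardstick: by bond order is meant the Wiberg bond order in the IAO basis, by charge the IAO charge, at B3LYP-D3(BJ)/def2-SVP. I read a bond order of 0.25 for C8-C2 at the transition state and a bond order of 0.36 for O7-C3. The old framework shows a bond order of 1.32 for C8-S6, a bond order of 2.46 for C2-C3 and a bond order of 1.12 for S6-O7. C8-C2 stands at 25% of its change in bond order, and O7-C3 stands at 31% of its change in bond order. On average the two forming bonds stand at 28% of their change in bond order. The saddle point carries a synchronicity of 0.90 at the transition state. Along the path the bonds change in one stage. The blind forecast that the transition state would be central does not hold: the saddle point is early.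

Charge moves between the partners as well. Partner A has given up 0.08 e of charge at the transition state, and partner B has taken up 0.08 e of charge at the transition state.

Now I need energies. Barriers are counted from the complex of the two partners; unless something else is named they are given in electronic energy, in the gas phase, at ωB97M-V/def2-TZVP//B3LYP-D3(BJ)/def2-SVP. Partner A needs 8.3 kcal/mol of electronic energy to distort partner A into its transition-state shape at B3LYP-D3(BJ)/def2-SVP in the gas phase. Partner B needs 10.6 kcal/mol of electronic energy to distort partner B into its transition-state shape at B3LYP-D3(BJ)/def2-SVP in the gas phase. Against that cost I set an electronic interaction energy of -15.0 kcal/mol between the two distorted partners at the transition state at B3LYP-D3(BJ)/def2-SVP in the gas phase. End to end the step has a reaction energy of -53.1 kcal/mol in electronic energy between the minima at the two ends of the path at ωB97M-V/def2-TZVP//B3LYP-D3(BJ)/def2-SVP in the gas phase. And the climb itself? On the geometries optimised at B3LYP-D3(BJ)/def2-SVP, the saddle point's and those of the minima on both sides, the barrier in electronic energy above the complex of the two partners in the gas phase comes to 13.3 kcal/mol at B3LYP-D3(BJ)/def2-SVP, 16.1 kcal/mol at M06-2X/6-311+G(d,p), 17.0 kcal/mol at PBE0-D3(BJ)/def2-TZVP, 16.2 kcal/mol at ωB97X-D/def2-SVP and 19.8 kcal/mol at ωB97M-V/def2-TZVP. The blind forecast of 18.0 kcal/mol for the barrier in electronic energy above the complex of the two partners at ωB97M-V/def2-TZVP//B3LYP-D3(BJ)/def2-SVP in the gas phase was 1.8 kcal/mol too low, which counts as a hit.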